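`CCO[C:7]1=[CH:4][C@@H:6]2O[C@H:1]1[CH:9]=[CH:2]2`

An ethoxy group sits on C7, and it is the one substituent other than hydrogen on any carbon of the bicycle in `CCO[C:7]1=[CH:4][C@@H:6]2O[C@H:1]1[CH:9]=[CH:2]2>>CCO[c:7]1[cH:4][cH:6]o[cH:1]1.[CH:2]#[CH:9]`. As drawn, from left to right, this step is a retro-Diels-Alder loss of an alkyne from a 7-oxanorbornadiene to a furan. The reactant `CCO[C:7]1=[CH:4][C@H:6]2[CH:2]=[CH:9][C@@H:1]1O2` has two bridgehead carbons, C1 and C6, and each of them bears one hydrogen. Three bridges span these two carbons: a single oxygen atom, the two-carbon unit C4-C7 and the two-carbon unit C9-C2. Each carbon unit holds a double bond as drawn. In the first of them, C7 is bonded to C1 and C4 is bonded to C6. The ethoxy-bearing carbon therefore stands next to bridgehead C1, while C4 bears one hydrogen and stands next to bridgehead C6. In the second unit, C9 is bonded to C1 and C2 is bonded to C6, and each of these two carbons bears one hydrogen. This bridge carries no substituent at all. The bridging oxygen is bonded to C1 and C6 on both sides of the arrow, and the ethoxy group stays on C7 as drawn.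

Two bonds break in this step: C6-C2 and C1-C9. They are the two single bonds that tie the unsubstituted bridge to the bridgeheads. C9-C2, a double bond in the reactant, rises to a triple bond. The two carbons of that bond, each with its hydrogen, make up the acetylene `C#C`. In the remaining ring, C4-C7 drops to a single bond, C6-C4 rises to a double bond and C7-C1 rises to a double bond. What is new in the product `CCOc1ccoc1` is the furan ring, a five-membered ring of one oxygen and four carbons, with the ethoxy group one carbon away from the ring oxygen. B3LYP-D3(BJ)/def2-SVP for energies, geometries and harmonic frequencies alike, an ideal gas at 298.15 K and 1 atm; in this class one molecule passes through the saddle point, and barriers count from the reactant at its lowest located minimum. From electronic to Gibbs free energy a barrier adds three changes: zero-point energy, thermal enthalpy, and entropy times minus the temperature. In electronic energy 39.5 kcal/mol, in free energy 35.8 kcal/mol: this reaction's correction comes to -3.7 kcal/mol. By itself the entropy term is -1.1 kcal/mol: on one molecule's way to the saddle point, translation and nearly all rotation stay as they were. Four in five of 196 counted reactions of the class show a correction from -4.4 kcal/mol to -3.0 kcal/mol, median -3.8 kcal/mol; here it lies inside that range. What to try on a further reaction of the class: take off 3.8 kcal/mol, allow a margin of 0.8 kcal/mol; at least four cases in five stayed inside that. What the median correction gives here, 35.7 kcal/mol, misses the computed 35.8 kcal/mol by 0.1 kcal/mol: inside the margin.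

How often such an estimate holds was counted on some computed cases of the class; for further cases it may hold less often.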